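`COC(=O)[C:9](C)=[N+:6]=[N-:5].Cl[C:7]#[CH:2]`

The ring in which the bonds change has five atoms at the saddle point, C9, N6, N5, C7 and C2, and it belongs to the reaction `COC(=O)[C:9](C)=[N+:6]=[N-:5].Cl[C:7]#[CH:2]>>COC(=O)[C@:9]1(C)[N:6]=[N:5][C:7](Cl)=[CH:2]1`. Three of the five come from the diazo ester `COC(=O)[C:9](C)=[N+:6]=[N-:5]` and two from the alkyne `[CH:2]#[C:7]Cl`. In the diazo ester, C9 carries a methyl group and the methyl ester group and is doubly bonded to N6; N6 bears a formal positive charge and is doubly bonded in turn to N5, and N5, the end of the chain, bears a formal negative charge. In the alkyne, C7 carries the chlorine and C2 the hydrogen, and the two share a triple bond. The chain of C9, N6 and N5 has two ends, C9 and N5, and the alkyne has two ends, C2 and C7, so a ring can close by joining end to end. The drawn product `COC(=O)[C@@:9]1(C)[CH:2]=[C:7](Cl)[N:5]=[N:6]1` shows which pairing this step takes: C9 joins C2, the carbon with the hydrogen, and N5 joins C7, the carbon with the chlorine. The new bonds are C9-C2 and N5-C7. Around the product ring, C9-N6 drops to a single bond and C2-C7 drops to a double bond, and N6 and N5 stand joined by a double bond with no formal charge on either. C9 ends as a saturated ring carbon with four different neighbours: the methyl group, the ester group, N6 and C2. The chlorine stays on C7, now a ring carbon next to N5, and the ester group stays on C9, outside the ring. No atom leaves: the product holds every atom of both reactants. The calculation describes the ester carbonyl group at the saddle point as s-trans to the reacting C9-N6 double bond.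

Energies are electronic, at B3LYP-D3(BJ)/def2-SVP; the barrier is counted from the complex of the two partners; each number in a solvent rests on single points at the gas-phase geometries and is set against the gas phase; 0.5 kcal/mol or less counts as about the same. The calculation assigns the passage through this saddle point a barrier of 19.7 kcal/mol in the gas phase. In the conductor-like model acetonitrile leaves the barrier unchanged to the tenth of a kcal/mol and toluene leaves it unchanged to the tenth of a kcal/mol: both count as about the same as in the gas phase. In SMD acetonitrile lowers the barrier by 0.8 kcal/mol and toluene lowers it by 0.6 kcal/mol. For acetonitrile SMD leaves the barrier 0.8 kcal/mol below the conductor-like model's, the larger of the two gaps between the models. By charge is meant the IAO charge. The labelled atoms are, as drawn, C9 with its methyl and ester groups, the nitrogens N6 and N5 of the diazo group, and C7 and C2 of the alkyne; at them C9-C2 and N5-C7 form, C9-N6 drops to a single bond and C2-C7 drops to a double bond. Signs aside, the labelled atoms bear 0.19 e less charge at the transition state than at the reactant end of the path. In every 100 steps computed alike whose labelled atoms bear over 0.10 e less charge, signs aside, at the transition state, acetonitrile in the conductor-like model lowers the barrier in 31, raises it in 33 and leaves it about the same in 36: this step belongs to the 36 with about the same barrier; in SMD acetonitrile lowers this step's barrier.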